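Student: In `[H]/N=[CH:1]/[C:3](=C)[C:5](C)=O>>C[CH:5]=O.C=[C:3]=[C:1]=N`, what has to happen at the named atoms, and what barrier does the calculation give for it?

Tutor: C5-H1 has to be made, and C1-H1 and C5-C3 have to be broken. The class of this step gathers steps that start from one molecule, drawn from two public data sets and recomputed alike, in each of which, as here, a carbon-hydrogen bond forms, a carbon-carbon bond breaks, a carbon-hydrogen bond breaks and a carbon-carbon single bond becomes a double bond. The sorting looks at the changing bonds and at which of them share an atom, at nothing beyond in the molecule; the members hold up to 10 non-hydrogen atoms.

Start from the reactant, a single open-chain molecule. C1 is an imine carbon: it carries H1, a double bond to a nitrogen that bears its own hydrogen, and a single bond to C3. C3 carries a methylene end through a double bond and is joined by single bonds to C1 and C5. C5 is a ketone carbon, with a methyl group and a doubly bonded oxygen. In this step H1 passes from C1 to C5, and C5 parts from C3, which splits the molecule in two. At the saddle point the reacting atoms C1, H1, C5 and C3 form a ring of four atoms. C3-C1 rises to a double bond. One product is acetaldehyde, whose C5 now bears the former H1 in place of C3. The other is an open chain of cumulated double bonds, in which C1 has no hydrogen and is doubly bonded to C3 and to the nitrogen, while C3 is doubly bonded to C1 and to the methylene carbon.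

Both barriers are electronic energies in the gas phase, counted from the minimum at the reactant end of the path, on geometries from B3LYP-D3(BJ)/def2-SVP. 81.6 kcal/mol at B3LYP/def2-SVP, 81.8 kcal/mol at B3LYP-D3(BJ)/def2-SVP: this step's barrier moves by +0.2 kcal/mol between the two. That move has a median of -0.2 kcal/mol in its class (309 steps computed alike) and runs from -0.6 kcal/mol to +0.3 kcal/mol in eight of ten: this step lies inside that span. A small median move, -0.2 kcal/mol: the allowance is what to mind; what carries over to a next step computed alike is the barrier at B3LYP/def2-SVP plus the class's median, with an allowance of 0.5 kcal/mol, as an estimate of the barrier at B3LYP-D3(BJ)/def2-SVP: the sum lay that near in eight of ten or more of the steps counted. This step's own barriers, 81.6 kcal/mol at B3LYP/def2-SVP and 81.8 kcal/mol at B3LYP-D3(BJ)/def2-SVP, differ by 0.2 kcal/mol; with the median added the sum reads 81.4 kcal/mol and misses by 0.4 kcal/mol: within the allowance; for this one step adding the median widens the miss. The 309 steps counted include this step.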